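What happens in `C=[C:3]=[C:7]([C-:9]=[NH2+:6])[C:2](=C)N>>C=[C:3]=[C:7]=[C:9]([C:2](=C)N)[NH2:6]`, which bonds change, and how far apart do two calculations put its barrier?

The bond to be made is C9-C2 and the bond to be broken is C2-C7. In this step a carbon-carbon bond forms, a carbon-carbon bond breaks, a carbon-carbon single bond becomes a double bond and a carbon-nitrogen double bond becomes a single bond; the steps of its class, steps that start from one molecule, taken from a public data set and computed anew, all share this pattern of bonds between the same elements. The sorting looks at the changing bonds and at which of them share an atom, at nothing beyond in the molecule; the members hold up to 10 non-hydrogen atoms.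

The reactant is a single open-chain molecule with no ring. C7 is its branching atom, with three carbon neighbours: C3, C9 and C2. C3 is the middle carbon of an allene unit, double-bonded to C7 on one side and to a terminal methylene on the other. C9 bears no hydrogen and carries the negative formal charge; it is double-bonded to N6, which has two hydrogens and carries the positive formal charge. C2 is an alkene carbon with a terminal methylene and an amino group. In the step, C2 with these two groups leaves C7 and attaches to C9. At the saddle point three of the five labelled atoms form a ring, and the other two lie outside it. C9-N6 drops to a single bond and C9-C7 rises to a double bond. New in the product, which has no formal charges, is a chain of four carbons joined by three double bonds, running from the methylene through C3 and C7 to C9; C9 now bears C2 and the amino group of N6.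

Barriers from the minimum at the reactant end of the path, in electronic energy, in the gas phase, on geometries optimised at B3LYP-D3(BJ)/def2-SVP. 36.4 kcal/mol at M06-2X/def2-TZVP, 40.3 kcal/mol at ωB97M-V/def2-TZVP: this step's barrier moves by +3.9 kcal/mol between the two. Of its class 137 steps are computed alike: for them that move has a median of +2.1 kcal/mol, and eight of ten lie between +1.2 kcal/mol and +2.8 kcal/mol: this step lies over the upper end of that span. The barrier at ωB97M-V/def2-TZVP of a next step computed alike is estimated by its barrier at M06-2X/def2-TZVP with the class's median added, give or take 0.9 kcal/mol: of the steps counted, eight of ten or more bear that out. Left as it stands, this step's 36.4 kcal/mol at M06-2X/def2-TZVP lies 3.9 kcal/mol from its barrier at ωB97M-V/def2-TZVP; the class's median added gives a sum of 38.5 kcal/mol, 1.8 kcal/mol away: outside the allowance. This step belongs to the 137 steps counted.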